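`C[C@:2]1(c2cc(F)cc(F)c2)[CH:7]=[CH:5][O:4]1`

Look at C2 before anything else. It carries a methyl group and a phenyl ring with two fluorine atoms, both meta to the point of attachment, and it is also bonded to O4 and C7. Next to it, C7 and C5 each hold one hydrogen and share a double bond, and O4 links C5 back to C2 to close a four-membered ring.

Here is the step as drawn: `C[C@:2]1(c2cc(F)cc(F)c2)[CH:7]=[CH:5][O:4]1>>C/[C:2](c1cc(F)cc(F)c1)=[CH:7]/[CH:5]=[O:4]`

As drawn, from left to right, this step is a four-electron ring opening of a 2H-oxete.

Reading across the two sides, the O4-C2 bond breaks. C7-C2 rises to a double bond, O4-C5 rises to a double bond, and C5-C7 drops to a single bond. The four-membered ring is gone, and the product is an open chain with an aldehyde at C5 and the methyl group and the fluorinated ring still on C2.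

Anyone who wants to make or keep this ring has two questions. How high is the barrier to opening it? And how far does that figure differ from one level of theory to another?

The saddle point and the minima on both sides were optimised at B3LYP-D3(BJ)/def2-SVP, and every other level here is a single point on those geometries. The level is B3LYP-D3(BJ)/def2-SVP in the gas phase and the energies are given in electronic energy, unless something else is named; a barrier is counted from the reactant at its lowest located minimum. The opening of the ring faces a barrier in electronic energy above the reactant at its lowest located minimum at B3LYP-D3(BJ)/def2-SVP in the gas phase that comes to 22.3 kcal/mol. Next in line stands a barrier in electronic energy above the reactant at its lowest located minimum at PBE0-D3(BJ)/def2-TZVP//B3LYP-D3(BJ)/def2-SVP in the gas phase that comes to 24.5 kcal/mol. After that comes a barrier in electronic energy above the reactant at its lowest located minimum at ωB97X-D/6-311+G(d,p)//B3LYP-D3(BJ)/def2-SVP in the gas phase that comes to 26.2 kcal/mol.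

Now the two ends of the step, the closed ring and the open chain. The change as drawn comes with a -27.6 kcal/mol reaction energy in electronic energy between the separate, relaxed molecules of the two sides at B3LYP-D3(BJ)/def2-SVP in the gas phase. For the same pair of molecules, the calculation has a -24.5 kcal/mol reaction energy in electronic energy between the separate, relaxed molecules of the two sides at PBE0-D3(BJ)/def2-TZVP//B3LYP-D3(BJ)/def2-SVP in the gas phase. The third entry is a -25.6 kcal/mol reaction energy in electronic energy between the separate, relaxed molecules of the two sides at ωB97X-D/6-311+G(d,p)//B3LYP-D3(BJ)/def2-SVP in the gas phase.

What separates each barrier from the one at the level of the geometry?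

Set against B3LYP-D3(BJ)/def2-SVP, PBE0-D3(BJ)/def2-TZVP//B3LYP-D3(BJ)/def2-SVP raises the barrier, counted from the reactant at its lowest located minimum, by 2.2 kcal/mol, both in electronic energy in the gas phase. Set against B3LYP-D3(BJ)/def2-SVP, ωB97X-D/6-311+G(d,p)//B3LYP-D3(BJ)/def2-SVP raises the barrier, counted from the reactant at its lowest located minimum, by 3.9 kcal/mol, both in electronic energy in the gas phase.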